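How does this step run, and how should I read its barrier?

Begin with the groups as drawn in `C/[C:6](=[CH:2]\O)[C:4](=[O:7])[C:3](N)=O`: C2 bears a hydroxyl group and a hydrogen, C6 bears a methyl group, C4 is a ketone carbon with its oxygen O7, and C3 is the carbon of a primary amide group. The whole step reads `C/[C:6]([C:4](=[O:7])[C:3](N)=O)=[CH:2]\O>>C[C:6](=[C:4]=[O:7])[CH:2](O)[C:3](N)=O`.

A carbon-carbon bond forms, a carbon-carbon bond breaks, a carbon-carbon single bond becomes a double bond and a carbon-carbon double bond becomes a single bond: this pattern the step shares with the other members of its class, steps that start from one molecule, all from two public data sets, all recomputed at one level.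

The sorting looks at the changing bonds and at which of them share an atom, at nothing beyond in the molecule; the members hold up to 10 non-hydrogen atoms.

Now take the molecules in turn. The reactant is an open-chain enol, with C6-C2 as its carbon-carbon double bond. C4 links that double bond to C3, and the two carbonyl carbons C4 and C3 stand side by side, a keto amide. C2 and C3 share no bond in the reactant; the chain between them runs through C6 and C4. In the step, C4-C3 breaks and C3-C2 forms. C6-C2 drops to a single bond, and C4-C6 rises to a double bond. At the saddle point the four carbons C2, C3, C4 and C6 form a ring, and O7 lies outside it. The product `C[C:6](=[C:4]=[O:7])[CH:2](O)[C:3](N)=O` is a ketene: C6 is double bonded to C4, and C4 bears only C6 and O7, while C2 now bears the amide carbon C3 as its new neighbour.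

The two barriers told here count from the minimum at the reactant end of the path; in this class one molecule passes through the saddle point; all at B3LYP-D3(BJ)/def2-SVP, geometries and harmonic frequencies too, as an ideal gas at 298.15 K and 1 atm.

A free energy of activation holds more than the electronic barrier: the changes in zero-point energy and thermal enthalpy, and the entropy change times minus the temperature.

The electronic barrier of this step, 72.4 kcal/mol, becomes 69.2 kcal/mol in free energy: the correction amounts to -3.2 kcal/mol.

-0.7 kcal/mol is the entropy term by itself: translation and nearly all rotation of the single molecule carry through to the saddle point unchanged.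

812 of this class's steps give a median correction of -2.1 kcal/mol; their middle four fifths span -3.8 kcal/mol to -0.1 kcal/mol; the step told here lies inside that range.

The rule to carry over: electronic barrier less 2.1 kcal/mol gives the barrier in free energy, within 2.0 kcal/mol for at least four in five counted steps.

Here: 72.4 kcal/mol less 2.1 kcal/mol leaves 70.3 kcal/mol, against 69.2 kcal/mol computed: 1.1 kcal/mol apart, inside the margin.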